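Of the bonds in `C[C:6]#[N+:2][N-:1][C:5](c1ccncc1)=[C:8](C)[CH3:4]>>C/[CH:6]=[N:2]/[N:1]=[C:5](/c1ccncc1)[C:8](C)=[CH2:4]`, H4-C6 has to be made and H4-C4 has to be broken. As drawn, from left to right, this step is a [1,6] shift of hydrogen from a methyl group, cis to the dipole on the far carbon of the vinyl group, to the nitrile carbon of an N-vinyl nitrile imine, giving an azine. This shift is one of two rival steps of this nitrile imine, and this calculation does not show it to beat the other, ring closure to a 4H-pyrazole. The reactant is `C[C:6]#[N+:2][N-:1][C:5](=[C:8](C)[CH3:4])c1ccncc1`: C6 carries a methyl group and is triply bonded to N2, which bears the formal positive charge, while its neighbour N1 bears the formal negative charge. N1 is bonded to C5, which carries a pyridine ring through the ring carbon opposite the ring nitrogen and is double-bonded to C8. C8 bears two methyl groups, and the carbon of one of them, C4, holds H4. C4 and C6 are the ends of a chain of six atoms running through C8, C5, N1 and N2. In the product `[CH2:4]=[C:8](C)/[C:5](=[N:1]\[N:2]=[CH:6]\C)c1ccncc1`, C6 bears the former H4 and a methyl group, and N2-C6 is a double bond. C5-N1 rises to a double bond, C8-C5 drops to a single bond, and C4-C8 rises to a double bond, which makes C4 a methylene end. Neither nitrogen carries a formal charge. On geometries from B3LYP-D3(BJ)/def2-SVP throughout: electronic energies in the gas phase, with barriers from the reactant at its lowest located minimum. This step's barrier reads 23.4 kcal/mol at B3LYP/def2-SVP and 22.5 kcal/mol at B3LYP-D3(BJ)/def2-SVP, a move by -0.9 kcal/mol. Eight of ten of the 99 steps of its class computed alike show a move between -3.3 kcal/mol and -0.9 kcal/mol, with a median of -2.5 kcal/mol: this step lies at the upper edge of that span. For a next step computed alike, put the B3LYP-D3(BJ)/def2-SVP barrier at the B3LYP/def2-SVP barrier plus the class's median, allowance 1.6 kcal/mol: eight of ten or more of the counted steps lay inside. If nothing is added, this step's barrier at B3LYP/def2-SVP is 0.9 kcal/mol off the one at B3LYP-D3(BJ)/def2-SVP; adding the median gives 20.9 kcal/mol and leaves 1.6 kcal/mol: within the allowance; for this one step adding the median widens the miss. This step does not belong to the 99 steps counted.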